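`C/[CH:12]=[CH:6]/[CH2:7][O:1][c:5]1[cH:9][cH:4][c:3](C#N)[cH:2][cH:13]1>>C[C@H:12]([CH:6]=[CH2:7])[C@H:9]1[C:5](=[O:1])[CH:13]=[CH:2][C:3](C#N)=[CH:4]1`

`C/[CH:12]=[CH:6]/[CH2:7][O:1][c:5]1[cH:9][cH:4][c:3](F)[cH:2][cH:13]1>>C[C@H:12]([CH:6]=[CH2:7])[C@H:9]1[C:5](=[O:1])[CH:13]=[CH:2][C:3](F)=[CH:4]1`

One class holds both reactions shown: taken from left to right as drawn, either one is a Claisen-type [3,3]-sigmatropic rearrangement of an allyl vinyl or allyl aryl ether, sulfide or amine.

One thing separates the cyano member from the fluoro member: a cyano group in the one stands where a fluorine atom stands in the other. On the left-hand side of each reaction is an aryl ether, in which O1 links the ring carbon C5 to the methylene end, C7, of a butenyl chain. C6-C12 is the double bond of that chain, and C12 bears a methyl group. On the right-hand side is a ring ketone with a side chain on C9. The new bond is C9-C12, and O1-C7 is lost. C5-O1 rises to a double bond, the carbonyl group of the ketone. C7-C6 rises to a double bond and C6-C12 drops to a single bond, leaving a vinyl group on C12. The benzene ring of the left-hand side is gone: C9-C5 and C9-C4 drop to single bonds, and C4-C3 and C2-C13 rise to double bonds. The changed group stands on C3 on both sides. That is an atom whose bond changes, one end of C4-C3, two ring bonds from C9 and three from C5.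

Lower means further towards the negative; at 1.0 kcal/mol or less apart, two reaction energies are too close to call; neither the kind of energy nor the medium changes: each number is an electronic reaction energy in the gas phase; for both members the reaction energy is taken between the reactant and the product, each at its lowest located minimum, right-hand side less left-hand side; the same structures, those optimised at B3LYP-D3(BJ)/def2-SVP, are used at both levels. The reaction energies at B3LYP-D3(BJ)/def2-SVP are 15.4 kcal/mol (the cyano member) and 12.8 kcal/mol (the fluoro member), so that the fluoro member lies 2.6 kcal/mol lower. Taken at ωB97M-V/def2-TZVP, the reaction energy is 13.1 kcal/mol in the cyano member's case and 10.6 kcal/mol in the fluoro member's: the fluoro member is lower in reaction energy by 2.5 kcal/mol. Subtracting the cyano member's reaction energy from the fluoro member's gives the energy of a formal exchange: the fluoro member's reaction forwards, the cyano member's backwards. Between B3LYP-D3(BJ)/def2-SVP and ωB97M-V/def2-TZVP the shifts in reaction energy are -2.3 kcal/mol for the cyano member, -2.2 kcal/mol for the fluoro member; the difference reads -2.6 kcal/mol at B3LYP-D3(BJ)/def2-SVP and -2.5 kcal/mol at ωB97M-V/def2-TZVP and so changes by 0.1 kcal/mol. In this class, where 1,459 pairs of 1,490 reactions are counted, a pair's difference changes by a median of 0.7 kcal/mol, against 1.1 kcal/mol for a reaction energy alone, both as sizes; in eight pairs out of ten the change is 1.5 kcal/mol or less; a lower member can be named at B3LYP-D3(BJ)/def2-SVP in 1,071 pairs: at ωB97M-V/def2-TZVP the same member is lower in 929, the other in 1, and the call is too close in 141; that count includes this pair. If a further pair from the class is to be judged, take the difference at ωB97M-V/def2-TZVP to be its value at B3LYP-D3(BJ)/def2-SVP: within 1.5 kcal/mol of that value eight times out of ten; of the 1,071 ranked pairs the ranking survives in 929; one reaction energy alone shifts by 1.1 kcal/mol in the median, more than the 0.7 kcal/mol of a difference but short of double; the counts compare one setting with the other and give no verdict on either level. This pair: a change of 0.1 kcal/mol in the difference, within the 1.5 kcal/mol that covers eight pairs in ten; the ranking is the same both times: the fluoro member lies lower at B3LYP-D3(BJ)/def2-SVP and at ωB97M-V/def2-TZVP.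

How often such an estimate holds was counted on some computed cases of the class; for further cases it may hold less often.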